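The forecaster thought of a nitrone adding across a triple bond on seeing `COC(=O)C[N+:4](=[CH2:7])[O-:8].c1cc(C[C:2]#[CH:3])co1>>COC(=O)C[N:4]1[CH2:7][CH:3]=[C:2](Cc2ccoc2)[O:8]1`. As drawn, from left to right, this step is a 1,3-dipolar cycloaddition of a nitrone to an alkyne. Partner A is `[CH2:7]=[N+:4]([O-:8])CC(=O)OC`, which bears N4, C7 and O8, and partner B is `[CH:3]#[C:2]Cc1ccoc1`, which bears C2 and C3. In partner A, N4 carries the formal positive charge and O8 the formal negative charge. C7 is an unsubstituted methylene end doubly bonded to N4, and N4 also bears a methylene group that leads to the ester group. In partner B, C3 is the terminal alkyne carbon, and C2 bears a methylene group joined to the furan ring. C7-C3 and O8-C2 form, and the ring that closes holds five atoms: N4, C7, C3, C2 and O8. C7-N4 drops to a single bond, and C3-C2 is drawn as a double bond in the product.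

The forecaster reasoned that an unsubstituted C7 should stay accessible and make the nitrone a reactive dipole. The forecaster reasoned that the ester-bearing methylene on N4 should pull electron density a little from the nitrogen and lower the dipole's frontier orbitals somewhat. It judged that effect mild, since that group should not conjugate directly with the dipole. The forecaster thought the alkyne essentially unactivated, since a simple alkyl substituent should have no conjugation with the triple bond. It thought the step would be controlled by the normal orbital interaction between dipole and alkyne. The forecaster reasoned that a reactive nitrone meeting an unactivated alkyne should set the height of the barrier above the complex of the two partners. It expected C7-C3 to be more advanced than O8-C2, and it expected both to be still long at the transition state. It concluded that the transition state should be early.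

Now the saddle point. The calculation locates it with a single imaginary frequency of 427i cm-1, and along the path the bonds change in one stage. How high does it stand? The level is M06-2X/def2-TZVP//B3LYP-D3(BJ)/def2-SVP in the gas phase, the energies are given in enthalpy and a barrier is counted from the complex of the two partners, unless something else is named. Level after level on the same structures (the saddle point and the minima on both sides, from B3LYP-D3(BJ)/def2-SVP), the barrier in enthalpy above the complex of the two partners in the gas phase reads 13.6 kcal/mol at B3LYP-D3(BJ)/def2-SVP, 12.7 kcal/mol at B3LYP-D3(BJ)/6-31G(d), 16.1 kcal/mol at B3LYP-D3(BJ)/def2-TZVP, 11.9 kcal/mol at PBE0-D3(BJ)/def2-SVP and 18.0 kcal/mol at M06-2X/def2-TZVP. The blind forecast of 17.0 kcal/mol for the barrier in enthalpy above the complex of the two partners at M06-2X/def2-TZVP//B3LYP-D3(BJ)/def2-SVP in the gas phase was 1.0 kcal/mol too low, which counts as a hit.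

As for the cost of reaching the saddle-point shapes, the electronic distortion energy of partner B at B3LYP-D3(BJ)/def2-SVP in the gas phase, 9.8 kcal/mol, is smaller than that of partner A, 13.6 kcal/mol. The partners in those shapes meet with an electronic interaction energy of -21.8 kcal/mol between the two distorted partners at the transition state at B3LYP-D3(BJ)/def2-SVP in the gas phase. Beyond the saddle point lies the ring, with a reaction energy of -43.3 kcal/mol in enthalpy between the minima at the two ends of the path at M06-2X/def2-TZVP//B3LYP-D3(BJ)/def2-SVP in the gas phase.

The geometry comes next, one new bond at a time. The saddle point has C7-C3 measuring 2.15 Å at the transition state. The forecast of 2.20 Å for C7-C3 was 0.05 Å too long, which counts as a hit. The same structure has O8-C2 measuring 2.22 Å. The forecast of 2.35 Å for O8-C2 was 0.13 Å too long, which counts as a hit. The finished ring has C7-C3 measuring 1.51 Å at the product end of the path, and it has O8-C2 measuring 1.37 Å. Motion along the path through the saddle point involves both new bonds: of the stretching of the two forming bonds in the imaginary mode, C7-C3 makes up 67%.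

How far have the bonds come? For this question, by bond order is meant the Wiberg bond order in the IAO basis, by charge the IAO charge, at B3LYP-D3(BJ)/def2-SVP. The two new bonds show a C7-C3 bond order of 0.36 at the transition state and an O8-C2 bond order of 0.26. The bonds already present in the partners show a C7-N4 bond order of 1.39, a C3-C2 bond order of 2.51 and an N4-O8 bond order of 1.22. Partner A carries a net charge of 0.00 e on partner A at the transition state, and partner B carries a net charge of 0.00 e on partner B at the transition state. C7-C3 stands at 35% of its change in bond order at the transition state, and O8-C2 stands at 25% of its change in bond order. On average the two forming bonds stand at 30% of their change in bond order. The pair of new bonds has a synchronicity of 0.83 at the transition state. The blind forecast that the transition state would be early holds: the transition state is early.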